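`C[CH:9](C)[S:2][S@@:6](c1c(F)c(F)c(F)c(F)c1F)=[O:3]`

Five atoms form the ring in which the bonds change: H9, C9, S2, S6 and O3. I walk round it. H9 sits on C9. C9 is bonded to S2. S2 is bonded to S6. S6 carries O3. The link that closes the ring runs from O3 to H9, and the reactant has no such bond.

I write the reaction out now: `C[CH:9](C)[S:2][S@@:6](c1c(F)c(F)c(F)c(F)c1F)=[O:3]>>C[C:9](C)=[S:2].Fc1c(F)c(F)c([S:6][OH:3])c(F)c1F`. On the left, C9 carries two methyl groups and H9. S6 carries O3 and a benzene ring with five fluorines. On the right stand two separate molecules. One holds C9 and S2. The other holds S6, O3 and H9.

The step drawn here, read from left to right, is a syn elimination of a thiosulfinate over five centres, giving a thiocarbonyl compound and a sulfenic acid.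

I count the changes. H9-O3 forms. H9-C9 breaks. S2-S6 breaks. That is one bond made and two lost. C9-S2 rises to a double bond. S6-O3 drops to a single bond. S2 stays on C9, and O3 stays on S6. H9 leaves C9 for O3. I have the drawn changes. Now I want numbers for them, and I fix my terms.

By bond order is meant the Wiberg bond order in the IAO basis, by charge the IAO charge. The setting, unless another is named: electronic energy, B3LYP-D3(BJ)/def2-SVP, the gas phase, with a barrier measured from the minimum at the reactant end of the path.

I begin at the reactant end of the path. I look at H9, at its two partners C9 and O3, and at S2-S6. 2% of the way along the stretch of the path in which the bonds change, the electronic energy at B3LYP-D3(BJ)/def2-SVP in the gas phase lies 2.3 kcal/mol above the minimum at the reactant end of the path; H9-O3 measures 1.86 Å (bond order 0.07), H9-C9 measures 1.11 Å (0.86), S2-S6 measures 2.32 Å (0.69).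

Where does the transition state lie? The transition state comes at 55% of the stretch of the path in which the bonds change.

How far have the bonds come by then? The three forming and breaking bonds have made 51% of their change in bond order at the transition state, on average: by that measure (under 40% early, over 60% late) it is central; where it lies on the way, in per cent of the stretch, is another measure.

How high is that saddle point? The calculation gives a barrier of 15.3 kcal/mol at B3LYP-D3(BJ)/def2-SVP in the gas phase, in electronic energy, above the minimum at the reactant end of the path. Beside it stands a barrier of 27.1 kcal/mol at ωB97M-V/def2-TZVP//B3LYP-D3(BJ)/def2-SVP in the gas phase, in electronic energy, above the minimum at the reactant end of the path.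

Do the bonds change together or one after the other? Along the path H9-O3 and S2-S6 change together. I still have to place H9-C9. H9-O3 and H9-C9 are about equally far along at the transition state, and at the transition state, S2-S6 and H9-C9 are about equally far along.

I return to the three bonds of the ring, H9-O3, H9-C9 and S2-S6, and read them once more. 50% of the way along the stretch of the path in which the bonds change, the electronic energy at B3LYP-D3(BJ)/def2-SVP in the gas phase lies 14.1 kcal/mol above the minimum at the reactant end of the path; H9-O3 measures 1.42 Å (bond order 0.26), H9-C9 measures 1.19 Å (0.63), S2-S6 measures 2.61 Å (0.46). The path goes on beyond the point at 50% of that stretch: the energy there is still 23.8 kcal/mol above the minimum at the product end of the path. The step has a reaction energy of -9.7 kcal/mol at B3LYP-D3(BJ)/def2-SVP in the gas phase, in electronic energy, between the minima at the two ends of the path. A basis as small as def2-SVP describes oxidised sulfur poorly. This step's reaction energy is better taken from ωB97M-V/def2-TZVP, which on the same geometries gives -0.2 kcal/mol.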